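`CCC[C@@H:6]1[CH2:8][CH:1]=[N:4]1`

Let us start at the left-hand drawing and read off what sits where. C6 carries a propyl chain and one hydrogen, and the drawing marks it as a stereocentre. Its two ring neighbours are N4 and C8. C8 is a methylene carbon with two hydrogens. C1 carries one hydrogen and is doubly bonded to N4, and N4 has two ring bonds and nothing else on it. The molecule holds a four-membered ring with one nitrogen in it, and the propyl chain is its one substituent. Here is the whole step that we want to discuss: `CCC[C@@H:6]1[CH2:8][CH:1]=[N:4]1>>CCC/[CH:6]=[N:4]/[CH:1]=[CH2:8]`.

On the right-hand side the ring has gone. We now read an open chain: the propyl chain sits on C6, C6 is doubly bonded to N4, N4 is singly bonded to C1, and C1 is doubly bonded to the terminal methylene carbon C8. C6 keeps its one hydrogen and is a stereocentre no longer. The step drawn here, read from left to right, is a four-electron ring opening of a 1-azetine.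

Setting the two drawings side by side, we can list the changes. C8-C6 breaks. C8-C1 rises to a double bond. N4-C6 rises to a double bond. C1-N4 drops to a single bond. Of the four bonds on our list, one disappears outright, and the other three stay between the same atoms and change their order.

We fix our terms next. Energies are given in electronic energy at B3LYP-D3(BJ)/def2-SVP in the gas phase, unless something else is named, and a barrier is counted from the minimum at the reactant end of the path. By bond order is meant the Wiberg bond order in the IAO basis, by charge the IAO charge.

What does the path look like as a whole? The path runs in one stage.

We take the path from the reactant end, with our eye on C8-C6, the one bond that has to disappear. 3% into the stretch of the path in which the bonds change, the electronic energy at B3LYP-D3(BJ)/def2-SVP in the gas phase stands at 13.5 kcal/mol above the minimum at the reactant end of the path; C8-C6 is 1.77 Å long (bond order 0.92).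

Where along this stretch does the transition state lie? The transition state lies at 39% of the stretch of the path in which the bonds change, and judged by how far the bond changes have come, the transition state is central.

And how high does the transition state stand above the reactant end? The calculation gives a barrier of 31.3 kcal/mol in electronic energy above the minimum at the reactant end of the path at B3LYP-D3(BJ)/def2-SVP in the gas phase. Beside it stands a barrier of 33.9 kcal/mol in electronic energy above the minimum at the reactant end of the path at ωB97M-V/def2-TZVP//B3LYP-D3(BJ)/def2-SVP in the gas phase.

At what point of the stretch does C8-C6 pass the midpoint of its change? C8-C6 reaches half of its change at 43% of the stretch of the path in which the bonds change.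

Our attention goes to C8-C6 again. 98% into the stretch of the path in which the bonds change, the electronic energy at B3LYP-D3(BJ)/def2-SVP in the gas phase stands at 8.3 kcal/mol above the minimum at the reactant end of the path; C8-C6 is 2.57 Å long (bond order 0.12). The point at 98% of that stretch is not the path's end: its energy stands 16.9 kcal/mol above the minimum at the product end of the path. The step as a whole has a -8.6 kcal/mol reaction energy in electronic energy between the minima at the two ends of the path at B3LYP-D3(BJ)/def2-SVP in the gas phase.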